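`C[Si](C)(C)[C:4](=[O:1])[CH:10]=[C:3]=[O:8].C[CH:5]=[O:7]`

What does exchanging the group on C4 do to the reaction of the aldehyde `C[CH:5]=[O:7]` with the ketene partner, from the barrier to the end of the step?

The one change is this: the trimethylsilyl group of `C[Si](C)(C)[C:4](=[O:1])[CH:10]=[C:3]=[O:8]` gives way to the 4-methylphenyl group of `Cc1ccc([C:4](=[O:1])[CH:10]=[C:3]=[O:8])cc1`. Nothing else differs. The group stands directly on C4, and C4 is itself a reacting atom: it stays bonded to O1 and C10, and the order of both bonds changes. O1-C4 drops to a single bond and C4-C10 rises to a double bond, while C10-C3 and C5-O7 drop to single bonds. Two bonds form, O1-C5 and C3-O7, and these close the ring. O1 is bonded to the carbon that carries the varied group, and C3 lies beyond C10.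

Three things are open. How high is the barrier in each member? How far have O1-C5 and C3-O7 come at the transition state, and how evenly do the bonds change? Where does each step end?

What follows is electronic energy at ωB97M-V/def2-TZVP on geometries from B3LYP-D3(BJ)/def2-SVP in the gas phase wherever nothing else is named, with each barrier counted from the separated molecules. From the trimethylsilyl member to the 4-methylphenyl member the barrier in electronic energy above the separated molecules at ωB97M-V/def2-TZVP//B3LYP-D3(BJ)/def2-SVP in the gas phase goes up by 1.1 kcal/mol, from 1.4 kcal/mol to 2.5 kcal/mol.

Now the transition states, taking O1-C5 and then C3-O7. Bond orders are Wiberg bond orders in the IAO basis, at B3LYP-D3(BJ)/def2-SVP. For the position on the path, the transition state is early in both members. Turning to the progress of the two new bonds, the two members are about the same in the mean share of their change in bond order that the two forming bonds have made, the share of its change in bond order that O1-C5 has made and the share of its change in bond order that C3-O7 has made, all at the transition state.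

How evenly do the bonds change at this point? Here the synchronicity at the transition state of the trimethylsilyl member, 0.85, is larger than that at the transition state of the 4-methylphenyl member, 0.72.

Where does each step end? Once the ring stands, in `C[C@H]1OC(=O)C=C([Si](C)(C)C)O1` and in `Cc1ccc(C2=CC(=O)O[C@H](C)O2)cc1`, the reaction energy in electronic energy between the separate, relaxed molecules of the two sides at ωB97M-V/def2-TZVP//B3LYP-D3(BJ)/def2-SVP in the gas phase for the 4-methylphenyl member, -33.0 kcal/mol, is higher than that for the trimethylsilyl member, -37.1 kcal/mol.

Finally, for the barrier once more, the barrier in electronic energy above the separated molecules at B3LYP-D3(BJ)/def2-SVP in the gas phase for the 4-methylphenyl member, -2.7 kcal/mol, is higher than that for the trimethylsilyl member, -3.8 kcal/mol.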